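`FC(F)C[C:5](CC(F)F)=[O+:6][O-:9].C[OH:7]>>C[O:7][C:5](CC(F)F)(CC(F)F)[O:6][OH:9]`

`FC(F)C[C:5](CC(F)F)=[O+:6][O-:9].[OH2:7]>>FC(F)C[C:5](CC(F)F)([O:6][OH:9])[OH:7]`

The pair shown is made of two reactions of a single class: from left to right as drawn, an addition of the O-H bond of a single water or alcohol molecule across a carbonyl oxide, computed in the gas phase each time.

The methyl member and the hydrogen member start from one carbonyl oxide: C5 carries two difluoroethyl groups and is double-bonded to the positively charged O6, which is joined to the negatively charged O9. On the left-hand side of the methyl member, this molecule is paired with methanol. On the left-hand side of the hydrogen member, it is paired with water. In each partner, O7 bears H7. The right-hand side of each member is one neutral molecule. The bond changes are the same for both: C5-O7 forms, O9-H7 forms, and O7-H7 breaks. C5-O6 drops to a single bond, and the formal charges on O6 and O9 are gone. H7 has moved from O7 to O9, and C5 now has four single bonds. The one group that is changed sits on O7: a methyl group in the methyl member, and in the hydrogen member the second hydrogen of water. On the left-hand side, this group stands directly on O7, an atom whose bonds change. On the right-hand side, it again stands directly on O7, now one atom away from C5.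

Either member's reaction energy is a difference between the separate, relaxed molecules of the two sides: right-hand side less left-hand side; neither the kind of energy nor the level changes: each number is an electronic reaction energy at B3LYP-D3(BJ)/def2-SVP; reactants and products keep their gas-phase structures, and the solvent model is applied to these in a single-point calculation; which member has the lower, that is the more negative, reaction energy is said only for differences above 1.0 kcal/mol.

In the gas phase the methyl member shows a reaction energy of -46.4 kcal/mol, the hydrogen member one of -50.0 kcal/mol; the hydrogen member's reaction energy is the lower of the two, by 3.6 kcal/mol.

The methyl member has a reaction energy of -39.3 kcal/mol in a conductor-like polarizable continuum model of acetonitrile, the hydrogen member one of -42.3 kcal/mol: a difference of 3.0 kcal/mol, and the hydrogen member lies lower.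

The difference, the hydrogen member's reaction energy less the methyl member's, is what a formal exchange would cost or give: the hydrogen member's reaction forwards together with the methyl member's backwards.

As the medium changes, the methyl member's reaction energy shifts by +7.1 kcal/mol, the hydrogen member's by +7.7 kcal/mol; the difference was -3.6 kcal/mol and becomes -3.0 kcal/mol: a change of 0.6 kcal/mol.

Within the class (132 counted pairs from 95 reactions), by size, reaction energies shift by 6.8 kcal/mol in the median and differences change by 0.6 kcal/mol; eight in ten differences change by no more than 1.6 kcal/mol; ranking is possible in the gas phase for 87 pairs: in the conductor-like model of acetonitrile the ranking comes out the same in 79, opposite in none, too close to call in 8; that count includes this pair.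

If a further pair from the class is to be judged, carry the difference in the gas phase over unchanged; eight times out of ten the difference in the conductor-like model of acetonitrile lies within 1.6 kcal/mol of that; in 79 of the 87 ranked pairs the lower member stays the same; one reaction energy alone shifts by 6.8 kcal/mol in the median, at least double the 0.6 kcal/mol of a difference; the counts compare one setting with the other and give no verdict on the continuum model.

This pair: a change of 0.6 kcal/mol in the difference, within the 1.6 kcal/mol that covers eight pairs in ten; in the gas phase as in the conductor-like model of acetonitrile, the lower reaction energy belongs to the hydrogen member.

How often such an estimate holds was counted on some computed cases of the class; for further cases it may hold less often.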